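What does this diazo compound do with nitroethene, and how high is the barrier of that step?

Let us begin with the drawing, `CC[C:6](C)=[N+:3]=[N-:2].O=[N+]([O-])[CH:5]=[CH2:1]>>CC[C@:6]1(C)[N:3]=[N:2][C@H:5]([N+](=O)[O-])[CH2:1]1`, and with what sits on the reacting atoms. In `CC[C:6](C)=[N+:3]=[N-:2]` the diazo carbon C6 carries a methyl group and an ethyl group and bears no hydrogen. Its neighbour N3 has the formal plus charge, and the end nitrogen N2 has the formal minus charge. In `O=[N+]([O-])[CH:5]=[CH2:1]` the carbon-carbon double bond joins C5 and C1. C5 carries the nitro group and one hydrogen, and C1 is a methylene end with two hydrogens and no other group.

The step drawn here, read from left to right, is a 1,3-dipolar cycloaddition of a diazo compound to an alkene.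

Now follow the atoms. Two bonds form: C6-C1 links the diazo carbon to the methylene end, and N2-C5 links the end nitrogen to the carbon with the nitro group. C6-N3 drops to a single bond. C1-C5 drops to a single bond as well. The bond between N3 and N2 is drawn double on both sides of the arrow.

What is new in the product, `CC[C@:6]1(C)[N:3]=[N:2][C@H:5]([N+](=O)[O-])[CH2:1]1`, is a ring of five atoms, made up of C6, C1, C5, N2 and N3. The formal charges on N3 and N2 are gone from the drawing, while the nitro group keeps its own pair. C6 now bears its methyl and ethyl groups along with N3 and C1, and C5 bears its nitro group and hydrogen along with N2 and C1, which makes each of these two carbons a stereocentre as drawn.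

Both barriers are electronic energies in the gas phase, counted from the complex of the two partners, on geometries from B3LYP-D3(BJ)/def2-SVP. The two molecules first bind to a complex that lies 7.6 kcal/mol below them at B3LYP-D3(BJ)/def2-SVP; the saddle point lies above that complex and 1.8 kcal/mol below the separated molecules: hence the barriers here count from the complex. The depth of the complex is no sharp number here: in a double-zeta basis close partners borrow each other's basis functions, and that lowers both the complex and the transition state by a few kcal/mol against the separated molecules.

Between B3LYP-D3(BJ)/def2-SVP and B3LYP-D3(BJ)/def2-TZVP this step's barrier moves by +0.5 kcal/mol: from 5.8 kcal/mol to 6.3 kcal/mol. Of its class 674 steps are computed alike: for them that move has a median of +1.0 kcal/mol, and eight of ten lie between +0.4 kcal/mol and +1.7 kcal/mol: this step lies inside that span. In eight of ten or more of these steps the class's median, added to the barrier at B3LYP-D3(BJ)/def2-SVP, gave the barrier at B3LYP-D3(BJ)/def2-TZVP to within 0.7 kcal/mol: on a next step of the class computed alike allow for that much. This step's own sum, 6.8 kcal/mol, misses its barrier at B3LYP-D3(BJ)/def2-TZVP by 0.5 kcal/mol: within the allowance; without the median added the miss is 0.5 kcal/mol; this step is itself among the 674 steps counted.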